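A blind forecast of this step works from the drawn structures, the bonds that change, the level, the medium and the question asked, and it has no number of the calculation in view: no energy, no length, no bond order. The reaction as drawn is `CC(=O)[CH:3]=[N+:5]=[N-:7].C[C:8](C)=[CH:2]C(=O)C(F)(F)F>>CC(=O)[C@H:3]1[N:5]=[N:7][C:8](C)(C)[C@H:2]1C(=O)C(F)(F)F`. The step drawn here, read from left to right, is a 1,3-dipolar cycloaddition of a diazo compound to an alkene. Partner A is `CC(=O)[CH:3]=[N+:5]=[N-:7]`, which bears C3, N5 and N7, and partner B is `C[C:8](C)=[CH:2]C(=O)C(F)(F)F`, which bears C2 and C8. In partner A the acetyl group stands on C3, and C3 carries the chain of N5 and N7, with formal charges on both nitrogens. In partner B, C8 bears two methyl groups, while C2 bears one hydrogen and the trifluoroacetyl group. Two bonds form, C3-C2 and N7-C8, and the product is a five-membered ring that holds C3, N5, N7, C8 and C2. C3-N5 drops to a single bond and C2-C8 drops to a single bond. The drawing shows N5-N7 double on both sides, and the formal charges are gone from the ring.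

The forecaster reasoned that C3 would be the nucleophilic end of the dipole and that the trifluoroacetyl group would leave the double bond strongly electron poor. It reasoned that the hydrogen on C2 would leave that carbon open to attack. The forecaster thought that C8 would be slow to rehybridize under its two methyl groups and that N7 would be the less reactive end of the dipole. From this the forecaster expected C3-C2 to be short at the transition state and N7-C8 to remain long. For the height of the barrier, the acetyl group should lower the nucleophilicity of C3, and the two methyl groups on C8 should add a cost to the approach. The forecaster reasoned that the activation of the alkene at C2 would offset these costs in part, and it judged the barrier from that balance. The forecaster judged the transition state central because one bond would have come some way and the ring would still be open.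

In the calculation, the path runs in one stage. The optimised saddle point has C3-C2 measuring 2.26 Å at the transition state, and the forecast of 2.20 Å for C3-C2 proved 0.06 Å too short, which counts as a hit. The nitrogen-carbon contact of the same structure comes next, with N7-C8 measuring 2.01 Å. The forecast of 2.75 Å for N7-C8 proved 0.74 Å too long. The closed ring has C3-C2 measuring 1.54 Å at the product end of the path and N7-C8 measuring 1.50 Å.

Lengths alone leave open how much bonding is present in the saddle point. By bond order is meant the Wiberg bond order in the IAO basis, by charge the IAO charge, at B3LYP-D3(BJ)/def2-SVP. The two new contacts carry a C3-C2 bond order of 0.34 at the transition state and an N7-C8 bond order of 0.44. Among the bonds already present in the partners, the same structure has a C3-N5 bond order of 1.26, a C2-C8 bond order of 1.34 and an N5-N7 bond order of 2.19. Counted along the whole path, C3-C2 stands at 35% of its change in bond order, and N7-C8 stands at 46% of its change in bond order. The two forming bonds have made 40% of their change in bond order on average. The blind forecast that the transition state would be central holds: the transition state is central.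

The flow of charge is the next question. Between the molecules, partner A has given up 0.08 e of charge at the transition state, and partner B has taken up 0.08 e of charge at the transition state. Atom by atom, C3 goes from a charge of -0.28 e on C3 at the reactant end of the path to a charge of -0.14 e on C3 at the transition state. At the other end of the new ring, C8 goes from a charge of 0.13 e on C8 at the reactant end of the path to a charge of 0.08 e on C8 at the transition state.

The energies remain. Unless something else is named, an energy here is an electronic energy at ωB97M-V/def2-TZVP on geometries from B3LYP-D3(BJ)/def2-SVP in the gas phase and a barrier is counted from the complex of the two partners. The frontier orbitals open this part. Partner A has the HOMO of partner A at -6.9 eV at B3LYP-D3(BJ)/def2-SVP and the LUMO of partner A at -2.2 eV at B3LYP-D3(BJ)/def2-SVP. Partner B has the HOMO of partner B at -7.5 eV at B3LYP-D3(BJ)/def2-SVP and the LUMO of partner B at -2.3 eV at B3LYP-D3(BJ)/def2-SVP. The gap from the HOMO of partner A to the LUMO of partner B at B3LYP-D3(BJ)/def2-SVP, 4.6 eV, is smaller than the gap from the HOMO of partner B to the LUMO of partner A at B3LYP-D3(BJ)/def2-SVP, 5.3 eV. An energy budget is the next item. The 26.7 kcal/mol of electronic energy to distort partner A, the 12.3 kcal/mol of electronic energy to distort partner B and the electronic interaction energy of -24.9 kcal/mol between them add up to the barrier of 14.1 kcal/mol in electronic energy above the separated molecules at B3LYP-D3(BJ)/def2-SVP in the gas phase. The surroundings enter through continuum models. Going from the gas phase to the SMD (solvation model based on density) continuum model of toluene at B3LYP-D3(BJ)/def2-SVP, in electronic energy, raises the barrier, counted from the separated molecules, by 1.4 kcal/mol. Going from the gas phase to the SMD (solvation model based on density) continuum model of acetonitrile at B3LYP-D3(BJ)/def2-SVP, in electronic energy, raises the barrier, counted from the separated molecules, by 1.4 kcal/mol. For the step as a whole, the computed path has a -23.3 kcal/mol reaction energy at ωB97M-V/def2-TZVP//B3LYP-D3(BJ)/def2-SVP in the gas phase, in electronic energy, between the minima at the two ends of the path. The climb itself comes out as a 23.9 kcal/mol barrier at ωB97M-V/def2-TZVP//B3LYP-D3(BJ)/def2-SVP in the gas phase, in electronic energy, above the complex of the two partners. The blind forecast of 20.0 kcal/mol for the barrier in electronic energy above the complex of the two partners at ωB97M-V/def2-TZVP//B3LYP-D3(BJ)/def2-SVP in the gas phase proved 3.9 kcal/mol too low.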